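Two bonds have to be made in `C[C:1]1=[N+:2]([O-:8])CCC1.C[C:7]#[C:3]CO>>C[C@@:1]12CCC[N:2]1[O:8][C:7](C)=[C:3]2CO`: C1-C3 and O8-C7. Neither is present in the reactants. C1-N2, a double bond in `C[C:1]1=[N+:2]([O-:8])CCC1`, drops to a single bond, and C3-C7, a triple bond in `C[C:7]#[C:3]CO`, is a double bond in `C[C:7]1=[C:3](CO)[C@:1]2(C)CCC[N:2]2[O:8]1`. No bond is drawn as lost outright, and every atom of the two reactants stays in the product. In `C[C:1]1=[N+:2]([O-:8])CCC1`, C1 carries a methyl group and belongs, with N2 and three methylene groups, to a ring of five atoms. N2 bears a formal positive charge and O8 a formal negative charge, and neither charge remains in the product. The three atoms C1, N2 and O8 form a chain whose two ends are C1 and O8, while C3 and C7 are the two ends of the triple bond. One new bond joins each end of the chain to one end of the triple bond. At the transition state the reacting atoms C1, N2, O8, C7 and C3 form a ring of five atoms. In the product these atoms make up a new ring, which shares C1-N2 with the ring already present.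

All four members have this cyclic reactant and a methyl group on C7. The position that varies is the group on C3, and that group is bonded directly to a reacting atom. C3 is the atom that takes up the new bond to C1, so the varied group stands at the carbon end of the forming ring and the methyl group stands at the end that meets the oxygen. In the hydroxymethyl member the second reactant is `C[C:7]#[C:3]CO`, in the ethyl member `C[C:7]#[C:3]CC`, in the methoxy member `C[C:7]#[C:3]OC` and in the methylthio member `C[C:7]#[C:3]SC`. In each product the group stays on C3, now part of the double bond C3-C7 and bonded to C1 in the new ring.

The members can be grouped by the atom that ties the group to C3. The hydroxymethyl and ethyl groups are attached through a carbon atom, the methoxy group through an oxygen atom and the methylthio group through a sulfur atom. The hydroxymethyl group holds an oxygen atom too, but a methylene group stands between that oxygen and C3. In the ethyl group a methylene group stands between C3 and a terminal methyl group. The methoxy and methylthio groups are built alike, a methyl group on the atom bound to C3, and differ in that atom alone.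

How high is the barrier in each member, and does the grouping by attached atom show up in it? Energies are given in electronic energy at ωB97M-V/def2-TZVP//B3LYP-D3(BJ)/def2-SVP in the gas phase and a barrier is counted from the separated molecules, unless something else is named. The calculation ranks the four members in rising order of the barrier in electronic energy above the separated molecules at ωB97M-V/def2-TZVP//B3LYP-D3(BJ)/def2-SVP in the gas phase: the methylthio member, 10.5 kcal/mol; the hydroxymethyl member, 13.5 kcal/mol, and the methoxy member, 13.7 kcal/mol, about the same; the ethyl member, 15.9 kcal/mol. That gives a range of 5.4 kcal/mol between the lowest and the highest value of the barrier in electronic energy above the separated molecules at ωB97M-V/def2-TZVP//B3LYP-D3(BJ)/def2-SVP in the gas phase in the series.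

Which other quantity changes from member to member along with these barriers? The reaction energy comes up for comparison to begin with. Across the series the members stand in rising order of the reaction energy in electronic energy between the separate, relaxed molecules of the two sides at ωB97M-V/def2-TZVP//B3LYP-D3(BJ)/def2-SVP in the gas phase: the methoxy member, -51.8 kcal/mol; the methylthio member, -50.5 kcal/mol, and the hydroxymethyl member, -49.5 kcal/mol, about the same; the ethyl member, -46.1 kcal/mol.

Next comes a distance at the saddle point, that of the new bond at the varied position. How long is C1-C3 there in each member? In rising order of the length of C1-C3 at the transition state: the methoxy member, 2.15 Å; the hydroxymethyl member, 2.19 Å, and the ethyl member, 2.20 Å, about the same; the methylthio member, 2.26 Å.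

By bond order is meant the Wiberg bond order in the IAO basis, at B3LYP-D3(BJ)/def2-SVP. In these terms, how far have the two new bonds come at the transition state? The transition state is early in all four members. The two forming bonds have made 32% of their change in bond order on average at the transition state of the hydroxymethyl member, and the two forming bonds have made 32% of their change in bond order on average at the transition state of the ethyl member. The two forming bonds have made 31% of their change in bond order on average at the transition state of the methoxy member, and the two forming bonds have made 31% of their change in bond order on average at the transition state of the methylthio member.

How evenly is that change shared between the two new bonds? Taken bond by bond, in the methoxy member C1-C3 has made 34% of its change in bond order at the transition state of the methoxy member, and O8-C7 has made 27% of its change in bond order. The member with sulfur on C3 comes next: C1-C3 has made 31% of its change in bond order at the transition state of the methylthio member, and O8-C7 has made 32% of its change in bond order. O8-C7 and C1-C3 are about equally far along at the transition state of the methylthio member. The same question can also be put as one number for each member, the synchronicity. The calculation assigns a synchronicity of 0.89 at the transition state of the methoxy member and a synchronicity of 0.94 at the transition state of the hydroxymethyl member. Beside them stand a synchronicity of 0.94 at the transition state of the ethyl member and a synchronicity of 0.98 at the transition state of the methylthio member.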